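`C[N:3]1C(=O)C=[C:5](O)[CH2:7]1`

Start with the groups you can read off the drawing: C7 is a ring methylene carbon bonded to N3 and C5, N3 bears the methyl group and the carbonyl carbon, and C5 bears the hydroxyl group and a double bond to the ring carbon beside that carbonyl carbon: `C[N:3]1C(=O)C=[C:5](O)[CH2:7]1>>[H]/[C-:7]=[N+:3](\C)C(=O)/C=[CH:5]/O`. In this step a carbon-hydrogen bond forms, a carbon-carbon bond breaks, a carbon-hydrogen bond breaks and a carbon-nitrogen single bond becomes a double bond; the steps of its class, steps that start from one molecule, taken from two public data sets and computed anew, all share this pattern of bonds between the same elements. The class takes in which changing bonds share an atom and leaves out all else in a structure; in size the members go up to 10 non-hydrogen atoms. What do you have on the left? A five-membered cyclic amide with an enol hydroxyl group. What happens to H7, one of the two hydrogens on C7? C7-H7 breaks and C5-H7 forms. Where does the ring open? At C7-C5, the bond between the methylene carbon and the carbon with the hydroxyl group: C7-C5 breaks in the same step. C7-N3 rises to a double bond. At the saddle point, three of the four named atoms form a ring, and the other labelled atom lies outside it. And on the right? An open chain: C7 now bears one hydrogen and a formal negative charge, N3 bears a formal positive charge beside its methyl group and the carbonyl carbon, and C5 bears the former H7, the hydroxyl group and its double bond to the neighbouring carbon. B3LYP-D3(BJ)/def2-SVP, gas phase, for energies, geometries and harmonic frequencies alike; in this class one molecule passes through the saddle point, and both barriers count from the minimum at the reactant end of the path. Vibrations keep half a quantum each even at absolute zero: the zero-point energy; its change on the way to the saddle point goes into the barrier. In electronic energy the barrier is 87.4 kcal/mol, with zero-point energy 82.1 kcal/mol: this step's correction comes to -5.3 kcal/mol. Four in five of 89 counted steps of the class show a correction from -5.6 kcal/mol to -4.2 kcal/mol, median -5.0 kcal/mol; this step's correction lies inside that range. On a further step of the class take 5.0 kcal/mol off the electronic barrier and keep a margin of 0.8 kcal/mol: that held in at least four of five counted steps. Here: 82.4 kcal/mol with the median correction, 82.1 kcal/mol by the calculation: 0.3 kcal/mol apart, inside the margin.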